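Student: How high is the barrier of this allyl shift, and what does the number do when the level of theory is changed?

Begin with the bonds. In `C1CC1[c:9]1[c:2]([O:4][CH2:8][CH:3]=[CH2:5])[cH:1][cH:11][cH:7][cH:6]1` the oxygen O4 sits on ring carbon C2 and carries the allyl chain C8, C3, C5. The neighbouring ring carbon C9 bears the cyclopropyl group. To reach `C1CC1[C@:9]1([CH2:5][CH:3]=[CH2:8])[C:2](=[O:4])[CH:1]=[CH:11][CH:7]=[CH:6]1`, C9-C5 forms and O4-C8 breaks. The rest is a redrawing of double bonds. C2-O4 rises to a double bond and gives the ketone. C8-C3 rises to a double bond, while C3-C5 drops to a single bond, so the allyl group ends up turned round, held by its other end. C9 now has four single bonds: to the cyclopropyl group, to C5, to C2 and to C6. The remaining double bonds of the six-membered ring are drawn between C1 and C11 and between C7 and C6.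

At the saddle point six of the labelled atoms, C9, C2, O4, C8, C3 and C5, form a ring, and the calculation finds it in a chair shape. The bond changes at C6, C7, C1 and C11 lie outside that ring.

Now the energies need a convention: the level is B3LYP-D3(BJ)/def2-SVP in the gas phase and the energies are given in electronic energy, unless something else is named; a barrier is counted from the reactant at its lowest located minimum. The saddle point and the minima on both sides were optimised there, and every other level is a single point on those structures. What does each of the other levels do to the barrier? How high is the barrier at each? What is the reaction energy at each?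

Take the shifts one level at a time, beginning with the two that carry the same functional name. In the computed energies, going from B3LYP-D3(BJ)/def2-SVP to M06-2X/6-31G(d)//B3LYP-D3(BJ)/def2-SVP, in electronic energy in the gas phase, raises the barrier, counted from the reactant at its lowest located minimum, by 7.8 kcal/mol. With the other basis set, going from B3LYP-D3(BJ)/def2-SVP to M06-2X/6-311+G(d,p)//B3LYP-D3(BJ)/def2-SVP, in electronic energy in the gas phase, raises the barrier, counted from the reactant at its lowest located minimum, by 5.9 kcal/mol. Next in line, going from B3LYP-D3(BJ)/def2-SVP to ωB97X-D/def2-SVP//B3LYP-D3(BJ)/def2-SVP, in electronic energy in the gas phase, raises the barrier, counted from the reactant at its lowest located minimum, by 8.3 kcal/mol. For the remaining level, going from B3LYP-D3(BJ)/def2-SVP to ωB97M-V/def2-TZVP//B3LYP-D3(BJ)/def2-SVP, in electronic energy in the gas phase, raises the barrier, counted from the reactant at its lowest located minimum, by 6.4 kcal/mol.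

Now the barriers themselves. The geometry's own level yields a barrier of 33.2 kcal/mol in electronic energy above the reactant at its lowest located minimum at B3LYP-D3(BJ)/def2-SVP in the gas phase. The single points then give a barrier of 41.0 kcal/mol in electronic energy above the reactant at its lowest located minimum at M06-2X/6-31G(d)//B3LYP-D3(BJ)/def2-SVP in the gas phase. Beside it stands a barrier of 39.1 kcal/mol in electronic energy above the reactant at its lowest located minimum at M06-2X/6-311+G(d,p)//B3LYP-D3(BJ)/def2-SVP in the gas phase. Then comes a barrier of 41.5 kcal/mol in electronic energy above the reactant at its lowest located minimum at ωB97X-D/def2-SVP//B3LYP-D3(BJ)/def2-SVP in the gas phase. The list closes with a barrier of 39.6 kcal/mol in electronic energy above the reactant at its lowest located minimum at ωB97M-V/def2-TZVP//B3LYP-D3(BJ)/def2-SVP in the gas phase.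

The reaction energies run through the same levels. The optimised structures give a reaction energy of 12.7 kcal/mol in electronic energy between the separate, relaxed molecules of the two sides at B3LYP-D3(BJ)/def2-SVP in the gas phase. The single points yield a reaction energy of 13.1 kcal/mol in electronic energy between the separate, relaxed molecules of the two sides at M06-2X/6-31G(d)//B3LYP-D3(BJ)/def2-SVP in the gas phase. Then there is a reaction energy of 11.2 kcal/mol in electronic energy between the separate, relaxed molecules of the two sides at M06-2X/6-311+G(d,p)//B3LYP-D3(BJ)/def2-SVP in the gas phase. After that comes a reaction energy of 11.3 kcal/mol in electronic energy between the separate, relaxed molecules of the two sides at ωB97X-D/def2-SVP//B3LYP-D3(BJ)/def2-SVP in the gas phase. The series ends with a reaction energy of 10.1 kcal/mol in electronic energy between the separate, relaxed molecules of the two sides at ωB97M-V/def2-TZVP//B3LYP-D3(BJ)/def2-SVP in the gas phase.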